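Let us begin with what the forecaster could see: the two structures, the bonds that change, the level and the medium. It saw no number from the calculation, and it had no path to look along. So we put on the board only what it had.

On the left we draw `[C-:2]#[N+:7][CH2:4]CC1CCC1`, a ring of four carbons carrying a chain of two carbons. The far end of that chain is C4. C4 is bonded to N7, which bears a formal plus charge and a triple bond to C2, and C2 bears the formal minus charge. On the right we draw `[N:7]#[C:2][CH2:4]CC1CCC1`, where the same chain ends in C4 bonded to C2, and C2 is triply bonded to N7. Two bonds change: C4-C2 forms and C4-N7 breaks.

The step drawn here, read from left to right, is a rearrangement of an isocyanide to a nitrile.

Now we retell the reasoning. The forecaster expected C4 to bridge N7 and C2 at the transition state and to be partly bonded to both. The forecaster judged C4 to be an ordinary primary alkyl carbon and a moderate migrator. The forecaster assumed that the ring would be too remote to alter the barrier in any significant way. The forecaster reasoned that the cost of the climb would come from distorting the triple bond and from taking C4 through the bridged arrangement. For the geometry, the forecaster expected C4-N7 to be stretched considerably from its single-bond length. The forecaster also expected C4-C2 to be still long at the transition state, and to be the longer of the two. The forecaster reasoned that both partial bonds would be of comparable length and that the heavy atoms would sit about midway between the two end structures. The forecaster concluded that the transition state would be central.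

We keep its figures off the board for the moment and turn to the calculation, taking the height of the climb as our first question. One convention comes ahead of any energy: energies are given in electronic energy at M06-2X/def2-TZVP//B3LYP-D3(BJ)/def2-SVP in the gas phase, unless something else is named, and a barrier is counted from the minimum at the reactant end of the path. For this step the calculation gives a 38.9 kcal/mol barrier in electronic energy above the minimum at the reactant end of the path at M06-2X/def2-TZVP//B3LYP-D3(BJ)/def2-SVP in the gas phase. The blind forecast of 38.0 kcal/mol for the barrier in electronic energy above the minimum at the reactant end of the path at M06-2X/def2-TZVP//B3LYP-D3(BJ)/def2-SVP in the gas phase lies 0.9 kcal/mol under the calculated value and counts as a hit. We also want the energy of the whole step, and here we write down a -20.2 kcal/mol reaction energy in electronic energy between the minima at the two ends of the path at M06-2X/def2-TZVP//B3LYP-D3(BJ)/def2-SVP in the gas phase.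

Next we ask about the geometry, starting with the bond that breaks. The path opens with C4-N7 measuring 1.42 Å at the reactant end of the path, and then comes C4-N7 measuring 1.87 Å at the transition state. The forecast of 1.85 Å for C4-N7 is 0.02 Å shorter than the calculated value and counts as a hit.

We move across to the bond that forms, where the optimised structure has C4-C2 measuring 1.82 Å. The forecast of 1.95 Å for C4-C2 is 0.13 Å longer than the calculated value and counts as a hit. To finish that line on the board we add C4-C2 measuring 1.46 Å at the product end of the path.

Lengths are one measure, and we want a second one for the electrons. The charges are IAO charges and the bond orders are of Wiberg's kind, in the IAO basis, at B3LYP-D3(BJ)/def2-SVP. We write down the three reacting atoms in turn, beginning with a charge of -0.14 e on C4 at the reactant end of the path, a charge of -0.12 e on N7 and a charge of -0.10 e on C2. Next to them come a charge of -0.12 e on C4 at the transition state, a charge of -0.21 e on N7 and a charge of -0.09 e on C2. Beside the charges we put C4-C2 with a bond order of 0.53 and C4-N7 with a bond order of 0.44.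

That leaves the look of the transition state, so we ask how far each bond has come. C4-C2 has covered 49% of the way to its product bond order, and C4-N7 has covered 57% of the way to its product bond order. On average the two forming and breaking bonds stand at 53% of their change in bond order, and the calculation adds a synchronicity of 0.92 at the transition state. Along the path the bonds change in one stage. The blind forecast that the transition state would be central holds: this is a central transition state.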